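Which bonds have to be made and broken in `CC(C)C[C:9]1=[CH:6][CH:8]=[CH:3][S:2][C:5]1(C)C>>CC(C)C[C:9](/[CH:6]=[CH:8]\[CH:3]=[S:2])=[C:5](C)C`, and what stands on each side of the step?

The step drawn here, read from left to right, is a six-electron ring opening of a 2H-thiopyran, in which the bond from sulfur to the saturated ring carbon breaks, to an open-chain thiocarbonyl compound with a cis middle double bond.

S2-C5 breaks. Every pair of atoms bonded in the product is already bonded in the reactant. S2-C3 rises to a double bond, C5-C9 rises to a double bond, and C6-C8 rises to a double bond. C9-C6 drops to a single bond, and C8-C3 drops to a single bond.

The reactant is a six-membered ring of one sulfur and five carbons, running S2, C3, C8, C6, C9, C5 and back to S2. C5 is its saturated carbon and carries two methyl groups besides its bonds to S2 and C9. C9 carries an isobutyl group, and C3, C6 and C8 carry one hydrogen each.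

The product is a chain running from S2 through C3, C8 and C6 to C9, and S2 is a terminal atom bound to C3 alone. C9 is the branch point of the chain, with C6, C5 and the isobutyl group as its three neighbours. C5 has three carbon neighbours, C9 and its two methyl groups.

The energies are electronic, in the gas phase; a reaction energy is the difference between the reactant and the product, each at its lowest located minimum; the geometries come from B3LYP-D3(BJ)/def2-SVP and stay the same at both levels. At B3LYP-D3(BJ)/def2-SVP this step's reaction energy is 16.6 kcal/mol; at ωB97M-V/def2-TZVP it is 20.6 kcal/mol: a shift of +4.0 kcal/mol. Over 290 counted steps of this class, the median shift is +5.6 kcal/mol and eight of ten fall between +3.8 kcal/mol and +7.0 kcal/mol; this step is among those counted and lies inside that span. Given a further step of the class, the estimate of the reaction energy at ωB97M-V/def2-TZVP is the value at B3LYP-D3(BJ)/def2-SVP plus 5.6 kcal/mol, usually to within 1.8 kcal/mol (how far that span reaches from its median); the margin tells how well the one level can stand in for the other in this class, not how accurate either is. On this step: 16.6 kcal/mol plus 5.6 kcal/mol gives 22.2 kcal/mol; the value computed at ωB97M-V/def2-TZVP is 20.6 kcal/mol, 1.6 kcal/mol away, inside the margin.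

How often such an estimate holds was counted on some computed cases of the class; for further cases it may hold less often.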